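I start at the reactant end, with two separate molecules. I write the step out in full, so that every reacting atom has its label: `COC[N:4]=[N+:3]=[N-:7].C[C:6](C)=[CH:9]OC(F)(F)F>>COC[N:4]1[N:3]=[N:7][C@H:9](OC(F)(F)F)[C:6]1(C)C`. As drawn, from left to right, this step is a 1,3-dipolar cycloaddition of an azide to an alkene.

Now I read the left side. One molecule is the azide. N4 carries the methoxymethyl group, N3 is the middle nitrogen with a formal plus charge, and N7 is the terminal nitrogen with a formal minus charge. The other molecule has one carbon-carbon double bond, C6-C9. C6 carries two methyl groups. C9 carries one hydrogen and the trifluoromethoxy group.

Now the right side. N4 is bonded to C6 and N7 is bonded to C9, so two new bonds are needed: N4-C6 forms and N7-C9 forms. The drawn product has a ring of five atoms: N4, N3, N7, C9 and C6. N4-N3 drops to a single bond as drawn. C6-C9 drops to a single bond as drawn. The methoxymethyl group stays on N4. The two methyl groups stay on C6. The trifluoromethoxy group stays on C9. Every atom on the left turns up on the right.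

That is all I can read from the drawing, so I fix my terms now. Unless the sentence names something else, read every energy as electronic energy at B3LYP-D3(BJ)/def2-SVP in the gas phase and every barrier as measured from the complex of the two partners. By bond order is meant the Wiberg bond order in the IAO basis.

Three things stay open for me: where the transition state lies, how high it stands, and how far the forming bonds have come there. I take them in turn.

I begin on the path itself. The pairs to watch are N4 with C6 and N7 with C9. At 4% of the stretch of the path in which the bonds change, the electronic energy at B3LYP-D3(BJ)/def2-SVP in the gas phase is 14.9 kcal/mol above the complex of the two partners, with N4-C6 at 2.50 Å (bond order 0.06), N7-C9 at 2.52 Å (0.06).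

I move on along the path, to the saddle point. Where does the transition state lie? The transition state is reached at 39% of the stretch of the path in which the bonds change. How high does it stand? For that climb the calculation finds a barrier that comes to 23.0 kcal/mol above the complex of the two partners, in electronic energy at B3LYP-D3(BJ)/def2-SVP in the gas phase. Right beside it stands a barrier that comes to 26.9 kcal/mol above the complex of the two partners, in electronic energy at ωB97M-V/def2-TZVP//B3LYP-D3(BJ)/def2-SVP in the gas phase. How far have the two forming bonds come at that point? The two forming bonds have made 33% of their change in bond order at the transition state, on average: by that measure (under 40% early, over 60% late) it is early; where it lies on the way, in per cent of the stretch, is another measure. The path has a single stage.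

I look at N4-C6 and N7-C9 once more. At 97% of the stretch of the path in which the bonds change, the electronic energy at B3LYP-D3(BJ)/def2-SVP in the gas phase is 11.7 kcal/mol below the complex of the two partners, with N4-C6 at 1.65 Å (bond order 0.85), N7-C9 at 1.54 Å (0.95). The path goes on beyond the point at 97% of that stretch: the energy there is still 11.0 kcal/mol above the minimum at the product end of the path. The step has a reaction energy that comes to -22.7 kcal/mol between the minima at the two ends of the path, in electronic energy at B3LYP-D3(BJ)/def2-SVP in the gas phase.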